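`CC(=O)/[CH:6]=[N+:7](/C)[O-:1].CC(=O)OCC[C:9]#[CH:5]`

Let us begin with what has to be made and broken: two bonds form here, C6-C5 and O1-C9, and you find both by comparing the two sides of the reaction, `CC(=O)/[CH:6]=[N+:7](/C)[O-:1].CC(=O)OCC[C:9]#[CH:5]>>CC(=O)OCC[C:9]1=[CH:5][C@H:6](C(C)=O)[N:7](C)[O:1]1`. Copy the two molecules onto your notes, and keep the labels beside the atoms.

As drawn, from left to right, this step is a 1,3-dipolar cycloaddition of a nitrone to an alkyne.

Take the left side atom by atom. In the nitrone, C6 carries one hydrogen and an acetyl group, and it is doubly bonded to N7. N7 carries a methyl group and O1, and the drawing gives N7 a positive and O1 a negative formal charge. In the alkyne, C5 is the terminal carbon with its hydrogen, and it is triply bonded to C9. C9 carries a two-carbon chain that ends in an acetate ester group. C6, N7 and O1 make a chain of three atoms with C6 and O1 at its ends, and C5 and C9 are the two atoms of the triple bond, so each molecule offers two atoms for new bonds.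

Now the right side. C6-N7 drops to a single bond. C5-C9 is drawn double there, and C5 keeps its hydrogen. O1, N7, C6, C5 and C9 stand in a ring of five atoms, and both formal charges are gone. The acetyl group on C6 and the chain on C9 are drawn unchanged.

Two conventions before we walk the path. The setting, unless another is named: electronic energy, B3LYP-D3(BJ)/def2-SVP, the gas phase, with a barrier measured from the complex of the two partners. For the bonds, the bond orders are of Wiberg's kind, in the IAO basis and the charges are IAO charges.

Put your eye on C6 and C5, and on O1 and C9. 1% into the stretch of the path in which the bonds change, the electronic energy at B3LYP-D3(BJ)/def2-SVP in the gas phase stands at 6.5 kcal/mol above the complex of the two partners; C6-C5 is 2.62 Å long (bond order 0.06), O1-C9 is 2.49 Å long (0.06).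

Where does the transition state lie? 40% of the stretch of the path in which the bonds change lies before the transition state.

Back to C6-C5 and O1-C9. 40% into the stretch of the path in which the bonds change, the electronic energy at B3LYP-D3(BJ)/def2-SVP in the gas phase stands at 16.5 kcal/mol above the complex of the two partners; C6-C5 is 2.14 Å long (bond order 0.36), O1-C9 is 2.09 Å long (0.32).

Note that the point at 40% of that stretch is not the path's end: its energy stands 54.9 kcal/mol above the minimum at the product end of the path. The step has a reaction energy of -38.4 kcal/mol at B3LYP-D3(BJ)/def2-SVP in the gas phase, in electronic energy, between the minima at the two ends of the path.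

How high is the barrier? The calculation gives a 16.5 kcal/mol barrier at B3LYP-D3(BJ)/def2-SVP in the gas phase, in electronic energy, above the complex of the two partners, and right beside it stands an 18.2 kcal/mol barrier at ωB97M-V/def2-TZVP//B3LYP-D3(BJ)/def2-SVP in the gas phase, in electronic energy, above the complex of the two partners.

And how far have the forming bonds come at the transition state? At the transition state the two forming bonds stand, on average, at 33% of their change in bond order; under 40% counts as early and over 60% as late, so it is early; the per cent of the stretch measures something else, the place on the way. The path runs in one stage.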